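Notes to self on a ring contraction, forecast against calculation. What the forecaster could see: the two drawn structures, the list of changing bonds, the level and the medium. What it could not see: any number from the calculation.

The reaction is `CC1=[C:8]=[CH:9][C:5](=O)[C:6](=O)C1>>CC1=[C:8]([CH:9]=[C:5]=O)[C:6](=O)C1`. The reactant `CC1=[C:8]=[CH:9][C:5](=O)[C:6](=O)C1` is a six-membered ring that holds an allene unit and two neighbouring carbonyl carbons, C5 and C6. In the product `CC1=[C:8]([CH:9]=[C:5]=O)[C:6](=O)C1` the ring has four members, and C9 and C5 stand outside it as a ketene arm on C8. Between the two pictures C6-C5 breaks and C6-C8 forms. The reacting atoms C6, C5, C9 and C8 make a ring of four atoms at the saddle point.

Now the forecast. The forecaster reasoned that a bond between two adjacent carbonyl carbons should be weak and cheap to stretch. It thought that each piece would be stabilised as an acyl unit, and that the two carbonyl dipoles would repel each other in the reactant. The forecaster judged the allene carbon C8 to be the accessible site for the migrating acyl carbon. It reasoned that opening the bent cyclic allene into a ketene should help the shift. The forecaster pictured a bridged transition state, with C6 expected to sit between C5 and C8 and both contacts expected to be long and partial. From all this the forecaster concluded that the transition state would be central.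

Next, what the calculation gives for the geometry. The saddle point shows lengths of 2.29 Å for C6-C5 and 2.28 Å for C6-C8 at the transition state. Set side by side: C6-C5 at the transition state, 2.29 Å, and C6-C8, 2.28 Å, are about the same.

Distances alone do not say what each contact is worth as a bond. A definition is needed here: by bond order is meant the Wiberg bond order in the IAO basis, by charge the IAO charge, at B3LYP-D3(BJ)/def2-SVP on the data set's geometries. The calculation gives a bond order of 0.30 for C6-C5 at the transition state and a bond order of 0.22 for C6-C8. On how far each has come: C6-C5 has made 67% of its change in bond order, and C6-C8 has made 20% of its change in bond order. On the pair: C6-C5 is further along than C6-C8 at the transition state. As an average, the two forming and breaking bonds have made 43% of their change in bond order on average at the transition state. The two other sides of the four-atom ring show a bond order of 1.40 for C9-C8 and a bond order of 1.33 for C5-C9. For the charges the calculation gives a charge of 0.25 e on C6, a charge of 0.11 e on C8 and a charge of 0.38 e on C5.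

Now the energies, with the convention noted once: energies are given in electronic energy at B3LYP-D3/TZVP in the gas phase, unless something else is named, and a barrier is counted from the reactant as the data set optimised it on its own. Bond orders and charges are ours, at B3LYP-D3(BJ)/def2-SVP on the geometries of the RGD1 data set; the energies are that set's own, at B3LYP-D3/TZVP; the set assigned the saddle point to this reaction with a trained classifier, and it reports no path followed from it at a DFT level. The data set lists this step in the opposite direction: the side told here as the reactant is the one that it lists as the product, and the barrier told here is counted from the data set's own energies of the saddle point and of that side.

How high is the saddle point? The calculation gives a barrier in electronic energy at B3LYP-D3/TZVP in the gas phase (above the reactant as the data set optimised it on its own) that comes to 45.0 kcal/mol. For the balance of the two sides it gives a reaction energy of -26.9 kcal/mol in electronic energy at B3LYP-D3/TZVP in the gas phase (between the molecules of the two sides, each as the data set optimised it on its own). For the way back it gives a reverse barrier in electronic energy at B3LYP-D3/TZVP in the gas phase (above the product as the data set optimised it on its own) that comes to 71.9 kcal/mol.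

Finally the verdicts, item by item, so that I can look up the size and direction of each error when I come back to these notes. On the position of the transition state: the blind forecast that the transition state would be central holds: the transition state is central. On the breaking bond: the blind forecast of 2.05 Å for C6-C5 at the transition state came out 0.24 Å too short. On the forming bond: the forecast of 2.20 Å for C6-C8 came out 0.08 Å too short, which counts as a hit. On the barrier: the blind forecast of 30.0 kcal/mol for the barrier in electronic energy at B3LYP-D3/TZVP in the gas phase (above the reactant as the data set optimised it on its own) came out 15.0 kcal/mol too low.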